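`[CH:8]#[N+:4][S-:7].C[C:9](C)=[CH:1]c1ccco1>>C[C:9]1(C)[CH:8]=[N:4][S:7][C@H:1]1c1ccco1`

`[CH:8]#[N+:4][S-:7].C[C:9](C)=[CH:1]C=O>>C[C:9]1(C)[CH:8]=[N:4][S:7][C@@H:1]1C=O`

Read from left to right, both reactions drawn here are of one class: each is a 1,3-dipolar cycloaddition of a nitrile sulfide to an alkene.

In both reactions one reactant is the parent nitrile sulfide: C8 carries one hydrogen and a triple bond to N4, and N4, formally positive, is bonded to S7, formally negative. In both, the other reactant is an alkene whose C9 bears two methyl groups and a double bond to C1, and whose C1 carries one hydrogen. Two bonds form: C8-C9 and S7-C1. No bond is drawn as breaking outright. C8-N4, a triple bond in the reactant, is a double bond in the product, and C9-C1 drops to a single bond. The formal charges on N4 and S7 are absent from the product. The one group that is changed is the third substituent on C1, an atom that gains a bond, to S7. In the 2-furyl member this group is a furan ring, joined to C1 through the ring carbon next to its oxygen. In the formyl member it is an aldehyde group, joined to C1 through its carbon, which carries one hydrogen and a double bond to oxygen. Each product holds a five-membered ring of three carbons, one nitrogen and one sulfur. This ring runs through C9, C8, N4, S7 and C1; C9 keeps both methyl groups, and C1 keeps the changed group as a ring substituent, at a stereocentre drawn in one configuration.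

Which barrier is the lower is said only for gaps over 1.0 kcal/mol; the level and the medium stay the same throughout: B3LYP-D3(BJ)/def2-SVP, in the gas phase; the geometries come from B3LYP-D3(BJ)/def2-SVP for both kinds of energy, the harmonic frequencies from the same level; the zero of both barriers is the separated molecules; for the free energies every molecule counts as an ideal gas at 1 atm and 298.15 K; the free energy, unlike the electronic energy, counts that two separate molecules give up free motion to reach one saddle point.

The 2-furyl member comes to a barrier of 5.9 kcal/mol in electronic energy, the formyl member to one of 4.2 kcal/mol; the gap is 1.7 kcal/mol, and the lower barrier is the formyl member's.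

In free energy one finds a barrier of 17.9 kcal/mol for the 2-furyl member and of 17.1 kcal/mol for the formyl member: 0.8 kcal/mol apart, and so too close to call.

The change from electronic energy to free energy moves the 2-furyl member's barrier by +12.0 kcal/mol and the formyl member's by +12.9 kcal/mol; the gap, the formyl member's barrier less the 2-furyl member's, goes from -1.7 kcal/mol to -0.8 kcal/mol: a move of 0.9 kcal/mol.

Across 522 counted pairs of 364 reactions in this class, a gap moves by 0.5 kcal/mol in the median where a barrier moves by 13.0 kcal/mol (sizes alone), and by 1.0 kcal/mol or less in eight pairs of ten; where the gap is called in electronic energy, in 284 pairs, the order holds in free energy in 229, turns in 1 and is too close to call in 54; this pair is among those counted.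

Turning to a further pair of the class, the gap in free energy is estimated as the gap in electronic energy, plus or minus 1.0 kcal/mol in eight cases of ten; the barriers themselves move at least twice as far: 13.0 kcal/mol in the median against 0.5 kcal/mol; how true the harmonic treatment is lies outside these numbers.

This pair's own move of the gap, 0.9 kcal/mol, lies within the 1.0 kcal/mol of eight in ten; the formyl member has the lower barrier in electronic energy; in free energy the two are too close to call.

How often such an estimate holds was counted on some computed cases of the class; for further cases it may hold less often.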